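A student asks: which bonds change in `O[C@H](C#CC#C[C@H](C1CCCCC1)[OH:5])C1CCCCC1.Cn1cc[n+:6]([C:3](C)=O)c1.CC(=O)[O-:9]>>C[C:3](=O)[O:5][C@H](C#CC#C[C@@H](O)C1CCCCC1)C1CCCCC1.CC(=O)[OH:9].Cn1cc[n:6]c1`, and what does the transition state look like?

Look first at what sits around the reacting atoms. In the substrate, O5 carries H5 and stands on a carbon that also bears a cyclohexyl ring and one end of the chain of two triple bonds. In the acetyl methylimidazolium, C3 is a carbonyl carbon with a methyl group, and its third neighbour is N6, which carries the formal positive charge of the ring. O9 is the negatively charged oxygen of the acetate. Reading the two sides against each other, O5-C3 forms and H5-O9 forms, while C3-N6 breaks and O5-H5 breaks.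

The drawing shows an acyl transfer from an acyl imidazolium ion to an alcohol, with a carboxylate taking the proton.

What might one make of this from the structures? The forecaster reasoned that in the gas phase the reactants would lie as a tight ion pair, with the acetate held against the ring. It argued that much of the barrier would come from pulling the acetate partly away from that cation contact. The forecaster judged that the positively charged acetyl group would be a very strong electrophile with an excellent leaving group. At the transition state the forecaster pictured a fairly tetrahedral C3. It expected the partly formed alkoxide to bond strongly to C3 at a close distance. The forecaster reasoned that the large driving force should favour a somewhat early departure of the ring, and it expected C3-N6 to be clearly stretched.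

Now the geometry, bond by bond. The calculation shows a C3-N6 distance of 1.45 Å in the path's first minimum and O5-H5 measuring 1.00 Å at the reactant end. Beside those stand lengths of 2.00 Å for O5-C3 and 1.17 Å for H5-O9 and 1.50 Å for C3-N6 and 1.25 Å for O5-H5 in the transition structure. The other pair comes out as O5-C3 measuring 1.35 Å at the path's product end and H5-O9 measuring 1.01 Å in the path's last minimum.

On the incoming oxygen, the blind guess of 1.75 Å for O5-C3 at the saddle lay 0.25 Å too short. The guess of 1.70 Å for C3-N6 lay 0.20 Å too long.

GFN2-xTB gave the Wiberg bond orders. The two changing bonds at C3 carry O5-C3 with a bond order of 0.32 at the transition state and C3-N6 with a bond order of 0.84. The two at H5 carry O5-H5 with a bond order of 0.36 and H5-O9 with a bond order of 0.47.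

On the height of the step, the zero is the minimum on the reactant side, in gas-phase electronic energy; at the start of the path the molecules lie together as one complex. Behind both geometries and energies stands a neural network potential named OrbMol v2. The potential imitates ωB97M-V/def2-TZVPD. A small network trained on related steps at the potential's target DFT level corrected each electronic energy. This step has a barrier that comes to 4.4 kcal/mol. The blind guess of 16.0 kcal/mol for the barrier came out 11.6 kcal/mol too high. A single arrangement and conformer of the partners was followed, and a lower one is not ruled out.

And where does the step come out? Its balance is an energy change of -33.1 kcal/mol from one end of the path to the other, where the products lie together as one complex. Zero-point energy is not part of the electronic energies, while a hydrogen moves in this step. A hydrogen bond that is not drawn joins the former H5 to N6 at the end. Not drawn is a hydrogen bond at the end, from a hydroxyl hydrogen that stays on its atom to a carbonyl oxygen (two bonds from O9). At the end of this path the imidazole has left the carbon; a shallow tetrahedral adduct on the way is not ruled out at the reference level.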